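In which of its two orientations does `C=[N+]([O-])CC` add across `C#CCCOC(C)=O`, and what barrier belongs to each orientation?

The answer starts from the drawn structures. In `CC[N+:2](=[CH2:1])[O-:4]` the two ends that can bond are C1, a methylene end with two hydrogens, and O4, and both are attached to N2, which also carries the ethyl group. In `CC(=O)OCC[C:8]#[CH:7]` the triple bond has a terminal carbon, C7, that bears a hydrogen, and an inner carbon, C8, that bears the chain. That chain runs through two methylene groups to the ester group.

The fork lies in which end goes to which carbon. On the substituted carbon at oxygen path, drawn as `CC[N+:2](=[CH2:1])[O-:4].CC(=O)OCC[C:8]#[CH:7]>>CC[N:2]1[CH2:1][CH:7]=[C:8](CCOC(C)=O)[O:4]1`, C1-C7 and O4-C8 form, and the product is `CC[N:2]1[CH2:1][CH:7]=[C:8](CCOC(C)=O)[O:4]1`. On the substituted carbon at carbon path, C1-C8 and O4-C7 form, and the product is `CC[N:2]1[CH2:1][C:8](CCOC(C)=O)=[CH:7][O:4]1`. Both products hold a five-membered ring, and in each the former triple bond stands as a double bond within that ring. C1-N2 drops to a single bond on both paths.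

The forecaster reasoned that the ester group was insulated from the triple bond by its methylene chain. It judged that the alkyne was essentially neutral, and that the preferences of the dipole and the room around each terminus would decide the orientation. It mistakenly expected that C1 would have the larger coefficient in the occupied orbital of the nitrone, where the oxygen in fact has the larger one, and it expected that C7 would have the larger unoccupied coefficient, with C1 pairing with C7 and O4 with C8 on that reasoning. It reasoned that the chain on C8 would stand in the way of C1, and that oxygen would bond comfortably to C8 as a single atom. The forecaster expected that the substituted carbon at oxygen path would have the lower barrier, and it guessed a value for the gap between the two paths.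

Unless something else is named, an energy here is an electronic energy at ωB97M-V/def2-TZVP on geometries from B3LYP-D3(BJ)/def2-SVP in the gas phase and a barrier is counted from the separated molecules. On the order of the two paths, the blind forecast that the substituted carbon at oxygen path would have the lower barrier holds: the barrier in electronic energy above the separated molecules at ωB97M-V/def2-TZVP//B3LYP-D3(BJ)/def2-SVP in the gas phase on the substituted carbon at oxygen path, 11.5 kcal/mol, is lower than that on the substituted carbon at carbon path, 14.6 kcal/mol. The blind forecast of 2.5 kcal/mol for the gap by which the substituted carbon at oxygen path would lie below the other, both barriers taken in electronic energy above the separated molecules at ωB97M-V/def2-TZVP//B3LYP-D3(BJ)/def2-SVP in the gas phase, came out 0.6 kcal/mol too small, which counts as a hit.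

Next come the two saddle points. By bond order is meant the Wiberg bond order in the IAO basis, at B3LYP-D3(BJ)/def2-SVP. Following the substituted carbon at oxygen path to its saddle point, where the reacting atoms form a ring of five atoms, the optimised structure has 2.15 Å for C1-C7 and 2.19 Å for O4-C8 at the transition state of the substituted carbon at oxygen path. In bond order, C1-C7 stands at 36% of its change in bond order, and O4-C8 stands at 26% of its change in bond order. The substituted carbon at carbon path, again with a ring of five reacting atoms, has 2.17 Å for C1-C8 and 2.11 Å for O4-C7 at the transition state of the substituted carbon at carbon path. Here, C1-C8 stands at 35% of its change in bond order, and O4-C7 stands at 30% of its change in bond order. For the position of these saddle points on the way to the products, the transition state is early in both paths.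

The verdict on the two paths can now be stated. The substituted carbon at oxygen path is favoured over the substituted carbon at carbon path, of the paths computed, and the barrier in electronic energy above the separated molecules at ωB97M-V/def2-TZVP//B3LYP-D3(BJ)/def2-SVP in the gas phase of the substituted carbon at carbon path lies 3.1 kcal/mol above that of the substituted carbon at oxygen path. Turning to the products, the reaction energy in electronic energy between the separate, relaxed molecules of the two sides at ωB97M-V/def2-TZVP//B3LYP-D3(BJ)/def2-SVP in the gas phase on the substituted carbon at carbon path, -49.8 kcal/mol, is higher than that on the substituted carbon at oxygen path, -52.6 kcal/mol. In the calculation, finally, the barrier in electronic energy above the separated molecules at B3LYP-D3(BJ)/def2-SVP in the gas phase on the substituted carbon at carbon path, 8.7 kcal/mol, is higher than that on the substituted carbon at oxygen path, 5.0 kcal/mol.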